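A selenium centre with its oxygen stands at one end of a two-carbon chain and a benzene ring bearing a cyano group at the other, as this drawing shows: `C[Se@@:6](=[O:2])[CH2:4][CH2:8]c1cccc(C#N)c1>>C[Se:6][OH:2].N#Cc1cccc([CH:8]=[CH2:4])c1`. The step drawn here, read from left to right, is a selenoxide syn elimination.

The left side is a single molecule, `C[Se@@:6](=[O:2])[CH2:4][CH2:8]c1cccc(C#N)c1`. Se6 is drawn as a stereocentre and carries three groups: a methyl group, the oxygen O2 through a double bond, and the methylene carbon C4. C4 joins Se6 to C8 and bears two hydrogens of its own. C8 is the second methylene of the chain, and it carries the benzene ring, the hydrogen H8 and one further hydrogen. H8 therefore sits on the carbon two bonds away from Se6. The benzene ring has six carbons, and its cyano group stands meta to the chain. Neither the cyano group nor the methyl group on selenium has a labelled atom, and both are drawn alike on the two sides.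

The step takes this one molecule to two. H8-C8 breaks and H8-O2 forms, so the hydrogen passes from carbon to the oxygen on selenium. C4-Se6 breaks, which takes the chain off selenium, and C8-C4 rises to a double bond. Selenium and O2 stay bonded on both sides, but their bond drops from double to single. The right side shows `C[Se:6][OH:2]`, where Se6 now bears only its methyl group and a hydroxyl group, and `[CH2:4]=[CH:8]c1cccc(C#N)c1`, where the new double bond makes a vinyl group on the ring, with C4 as its methylene end.

B3LYP-D3(BJ)/def2-SVP, gas phase, for energies, geometries and harmonic frequencies alike; in this class one molecule passes through the saddle point, and both barriers count from the reactant at its lowest located minimum. Zero-point energy is what a molecule's vibrations keep at absolute zero; a barrier takes in its change from starting point to saddle point. 17.9 kcal/mol in electronic energy, 14.2 kcal/mol with zero-point energy: a correction of -3.7 kcal/mol. Four in five of 69 counted reactions of the class show a correction from -3.9 kcal/mol to -3.3 kcal/mol, median -3.6 kcal/mol. Among these reactions a correction of -3.6 kcal/mol brought the electronic barrier to the one with zero-point energy, within a margin of 0.3 kcal/mol, in at least four cases in five. Here: 17.9 kcal/mol less 3.6 kcal/mol leaves 14.3 kcal/mol, against 14.2 kcal/mol computed: 0.1 kcal/mol apart, inside the margin.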